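Start with what you can read off the drawing, `FC(F)(F)[N+:1]([BH3-:3])=[CH2:5]>>FC(F)(F)[N:1]([BH2:3])[CH3:5]`: a trifluoromethyl group sits on N1, and N1 also carries B3 and C5.

The step drawn here, read from left to right, is a hydride shift from boron to carbon in the Lewis adduct of a borane and an imine. The step starts from the Lewis adduct of the borane and the imine, and the B-N bond stays; the saddle point and the path are computed here for that adduct alone, in the gas phase.

What do you have on the left? One molecule, the adduct, with a formal positive charge on N1 and a formal negative charge on B3. B3 carries three hydrogens, H3 among them. C5 is a methylene end with two hydrogens, joined to N1 by a double bond. And on the right? One neutral molecule, with no formal charges anywhere. B3 carries two hydrogens, and C5 carries three, as a methyl group on N1. Which bonds change? H3-C5 is the new bond, and B3-H3 is gone: H3 passes from B3 to C5. C5-N1 drops to a single bond.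

By reaction energy is meant the difference between the reactant and the product, each at its lowest located minimum; one set of geometries, optimised at B3LYP-D3(BJ)/def2-SVP, serves both levels; the comparison is of electronic energies in the gas phase. This step's reaction energy is -41.1 kcal/mol at B3LYP-D3(BJ)/def2-SVP and -40.3 kcal/mol at B3LYP-D3(BJ)/def2-TZVP: the reaction energy shifts by +0.8 kcal/mol. Over 90 counted steps of this class, the shift has a median of +1.3 kcal/mol, eight of ten from +0.9 kcal/mol to +1.6 kcal/mol; this step, one of those counted, lies under that span. On a further step of the class, add 1.3 kcal/mol to the value at B3LYP-D3(BJ)/def2-SVP, and the result estimates that step's reaction energy at B3LYP-D3(BJ)/def2-TZVP, usually to within 0.4 kcal/mol, that span's farthest reach from its median; what the margin covers is the shift's spread among the counted steps, not the error of either level. Applied to this step, the rule turns -41.1 kcal/mol into -39.8 kcal/mol (plus 1.3 kcal/mol); the calculation at B3LYP-D3(BJ)/def2-TZVP has -40.3 kcal/mol, a gap of 0.5 kcal/mol, outside the margin.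

How often such an estimate holds was counted on some computed cases of the class; for further cases it may hold less often.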